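`COC(=O)c1ccc([CH2:6][CH2:9][S@:5](C)=[O:4])cc1>>COC(=O)c1ccc([CH:6]=[CH2:9])cc1.C[S:5][OH:4]`

`COc1ccccc1[CH2:6][CH2:9][S@@:5](C)=[O:4]>>COc1ccccc1[CH:6]=[CH2:9].C[S:5][OH:4]`

As drawn, from left to right, either reaction is a sulfoxide syn elimination.

Both reactions share one reacting core: a methyl sulfoxide whose sulfur, S5, carries a methyl group, the oxygen O4 and the methylene carbon C9. C9 is bonded to a second methylene carbon, C6, and C6 holds the hydrogen H6 and an aryl ring. In both reactions the sulfoxide oxygen O4 takes up H6: H6-O4 forms, H6-C6 breaks and C9-S5 breaks. C6-C9 rises to a double bond, and S5-O4 drops to a single bond. The one change between the two reactions is the aryl group on C6, an atom that loses its bond to H6. In the 4-(methoxycarbonyl)phenyl member this group is a phenyl ring with a methyl ester on the ring carbon para to the one bonded to C6. In the 2-methoxyphenyl member it is a phenyl ring with a methoxy group on the ring carbon ortho to the one bonded to C6. Neither substituent stands on a reacting atom: each is attached to the ring, and the ring carbon bonded to C6 lies between it and C6. Each reaction gives two products. One is a styrene, with C6 and C9 as its vinyl group and the aryl ring of the reactant unchanged. The other, identical in both reactions, is methanesulfenic acid, in which S5 keeps its methyl group and is bonded to O4, and O4 holds the former H6.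

Both media use one set of geometries, optimised in the gas phase; gaps of 1.0 kcal/mol or less are left uncalled; the two barriers have the same kind of zero: the reactant at its lowest located minimum; every barrier below is an electronic energy at B3LYP-D3(BJ)/def2-SVP. The barriers in the gas phase are 22.8 kcal/mol for the 4-(methoxycarbonyl)phenyl member and 25.2 kcal/mol for the 2-methoxyphenyl member; between the two lies a gap of 2.4 kcal/mol, the 4-(methoxycarbonyl)phenyl member being the lower. In a conductor-like polarizable continuum model of acetonitrile the barrier is 24.7 kcal/mol for the 4-(methoxycarbonyl)phenyl member and 26.9 kcal/mol for the 2-methoxyphenyl member; between the two lies a gap of 2.2 kcal/mol, the 4-(methoxycarbonyl)phenyl member being the lower. From the gas phase to the conductor-like model of acetonitrile the 4-(methoxycarbonyl)phenyl member's barrier moves by +1.9 kcal/mol and the 2-methoxyphenyl member's by +1.7 kcal/mol; taken as the 2-methoxyphenyl member's barrier less the 4-(methoxycarbonyl)phenyl member's, the gap is +2.4 kcal/mol in the gas phase and +2.2 kcal/mol in the conductor-like model of acetonitrile, a move of 0.2 kcal/mol. Among 74 counted pairs that 69 reactions of the class form, 1.8 kcal/mol is the median size of a barrier's move and 0.5 kcal/mol that of a gap's; eight of ten gaps move by 1.5 kcal/mol or less; 59 of the pairs have a gap that is called in the gas phase: in the conductor-like model of acetonitrile the order is kept in 53 of these, turned round in 2 and too close to call in 4; this pair is among those counted. For a further pair of this class, the estimate of the gap in the conductor-like model of acetonitrile is the gap in the gas phase, to within 1.5 kcal/mol in eight cases of ten; against a gap's 0.5 kcal/mol, a barrier's own median move is 1.8 kcal/mol: twice as much or more; none of these numbers says how accurate the continuum model is. This pair's gap moves by 0.2 kcal/mol, within the allowance of 1.5 kcal/mol; and the order stands: the lower barrier is the 4-(methoxycarbonyl)phenyl member's in the gas phase and in the conductor-like model of acetonitrile.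

How often such an estimate holds was counted on some computed cases of the class; for further cases it may hold less often.

Outside that comparison, on the same geometries, the more reliable ωB97M-V/def2-TZVP gives gas-phase barriers of 33.8 kcal/mol for the 4-(methoxycarbonyl)phenyl member and 36.6 kcal/mol for the 2-methoxyphenyl member.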